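Student: What happens in this step, `CO[C:5](=O)[C@@:1]1(C)[CH:8]=[CH:7][C:4](C(F)(F)F)=[CH:3]1>>CO[C:5](=O)[C@H:3]1[C:1](C)=[CH:8][CH:7]=[C:4]1C(F)(F)F`, and what does it cost?

Tutor: Start with what sits where in the drawing. The five-membered ring of the reactant has one saturated carbon, C1, and that carbon carries two groups: a methyl group and the ester group, joined through its carbonyl carbon C5. On one side of C1 stands C8, part of the C7-C8 double bond. On the other side stands C3, a ring carbon with one hydrogen, doubly bonded to C4, and C4 carries the trifluoromethyl group. Now read across the arrow. C5-C3 forms and C5-C1 breaks, so the ester group ends up on C3, which keeps its hydrogen. C1 keeps its methyl group. C1-C8 and C4-C7 each rise to a double bond, while C3-C4 and C7-C8 each drop to a single bond.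

As drawn, from left to right, this step is a [1,5]-sigmatropic shift of an acyl group around a cyclopentadiene ring.

Here is what a forecaster reasoned from these structures alone. The forecaster reasoned that the carbonyl carbon C5 could take up electron density from the diene. It pictured C5 bound loosely to C1 and C3 at once in a partly bridged arrangement. It reasoned that the whole step should be close to thermoneutral. It expected the two bond changes to run in concert with no clear leader. The transition state should sit roughly midway, and the path should run in a single stage. The forecaster reasoned that the trifluoromethyl group on C4 should raise the barrier slightly, since the diene would have to donate into C5.

Now to the calculation. The level is B3LYP-D3(BJ)/def2-SVP in the gas phase, the energies are given in electronic energy and a barrier is counted from the minimum at the reactant end of the path, unless something else is named. The bond orders are of Wiberg's kind, in the IAO basis and the charges are IAO charges.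

Keep your eye on C5 and on its distances to C3 and C1. 2% of the way along the stretch of the path in which the bonds change, the electronic energy at B3LYP-D3(BJ)/def2-SVP in the gas phase lies 7.8 kcal/mol above the minimum at the reactant end of the path; C5-C3 measures 2.28 Å (bond order 0.05), C5-C1 measures 1.57 Å (0.86).

Where does the transition state lie? The transition state is reached at 56% of the stretch of the path in which the bonds change. Look at C5 and its two partners C3 and C1 once more, at that point: 56% of the way along the stretch of the path in which the bonds change, the electronic energy at B3LYP-D3(BJ)/def2-SVP in the gas phase lies 26.8 kcal/mol above the minimum at the reactant end of the path; C5-C3 measures 1.91 Å (bond order 0.40), C5-C1 measures 1.92 Å (0.42). The blind forecast that the transition state would be central holds: judged by how far the bond changes have come at the transition state, 49% on average (under 40% early, over 60% late), the transition state is central; the per cent of the stretch says where it lies on the way, which is another measure.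

Do C5-C1 and C5-C3 change together, or one after the other? C5-C1 has made half of its change by 54% of the stretch of the path in which the bonds change, and C5-C3 has made half of its change by 59% of that stretch. On the sequence of these bonds, the blind forecast that the two bonds would change together along the path is left without a verdict here. The forecast that the path would run in one stage holds: the path runs in one stage.

How high is the barrier for C5 to cross from C1 to C3? The calculation gives a barrier that comes to 29.7 kcal/mol in electronic energy above the minimum at the reactant end of the path at ωB97M-V/def2-TZVP//B3LYP-D3(BJ)/def2-SVP in the gas phase. Beside it stands a barrier that comes to 26.8 kcal/mol in electronic energy above the minimum at the reactant end of the path at B3LYP-D3(BJ)/def2-SVP in the gas phase. The blind forecast of 27.0 kcal/mol for the barrier in electronic energy above the minimum at the reactant end of the path at B3LYP-D3(BJ)/def2-SVP in the gas phase was 0.2 kcal/mol too high, which counts as a hit.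

From the point at 56% of the stretch of the path in which the bonds change, the energy has 33.0 kcal/mol yet to fall to the minimum at the product end of the path. The whole step comes with a reaction energy that comes to -6.2 kcal/mol in electronic energy between the minima at the two ends of the path at B3LYP-D3(BJ)/def2-SVP in the gas phase. At this level, the step is more downhill than the nearly thermoneutral one that the forecaster expected.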